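What happens, bond by bond, in `CC[C:6]1=[CH:7][CH2:9][C:8](=[O:2])[C@@H:5]1C>>CC/[C:6]([CH:7]=[CH2:9])=[CH:5]/C.[C-:8]#[O+:2]`?

Two bonds have to break, C9-C8 and C5-C8.

The step drawn here, read from left to right, is a cheletropic loss of carbon monoxide from a cyclic ketone to a diene.

On the left stands a five-membered ring of C5, C6, C7, C9 and C8: a ketone whose carbonyl carbon C8 holds O2, with a double bond between C6 and C7. C9 is a methylene carbon, C7 carries one hydrogen and C6 an ethyl group. C5 carries a methyl group and one hydrogen and is a stereocentre. On the right stand two molecules. One is carbon monoxide, made of C8 and O2 alone; C8-O2 is drawn as a triple bond, with a negative formal charge on C8 and a positive one on O2. The other is an open-chain diene with C9 as its methylene end. No bond joins a new pair of atoms. C9-C7 rises to a double bond, C6-C5 rises to a double bond, and C7-C6 drops to a single bond. The stereocentre at C5 is gone.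

A reaction energy is the difference between the separate, relaxed molecules of the two sides; both levels are run on one set of geometries, from B3LYP-D3(BJ)/def2-SVP; the energies are electronic, in the gas phase.

From M06-2X/def2-TZVP to ωB97M-V/def2-TZVP this step's reaction energy goes from 25.2 kcal/mol to 26.7 kcal/mol: a shift of +1.5 kcal/mol.

For this class (454 counted steps), the shift has its median at +1.8 kcal/mol; +1.0 kcal/mol to +2.6 kcal/mol holds eight of ten; this step is among those counted and lies inside that span.

For a further step of this class, the class's rule gives its reaction energy at ωB97M-V/def2-TZVP as the one at M06-2X/def2-TZVP plus 1.8 kcal/mol; the margin is 0.8 kcal/mol (how far the span above reaches from its median); that margin is on the change of level alone.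

For this step the rule yields 25.2 kcal/mol plus 1.8 kcal/mol, that is 27.0 kcal/mol; at ωB97M-V/def2-TZVP the calculation gives 26.7 kcal/mol; the difference, 0.3 kcal/mol, is inside the margin.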